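On seeing `C1[N:9]2[C@@H](CCC1)[C@@H](C(=O)O)C[C@H](C2)[C@@H]1CCCCN1.[CH3:7][Br:6]>>O=C(O)[C@H]1C[C@@H]([C@@H]2CCCCN2)C[N@@+:9]2([CH3:7])CCCC[C@@H]12.[Br-:6]` the forecaster reasoned that the lone pair of N9 would attack C7 from behind and expel bromide in a single displacement. As drawn, the step is an SN2 attack on an alkyl halide by a tertiary amine. Now read the drawing with me. The substrate has two fused six-membered rings, and it also carries a carboxylic acid and a piperidine ring. N9 is bonded to three carbons and belongs to both fused rings. C7 is the methyl carbon, bonded to Br6. N9-C7 forms and C7-Br6 breaks.

What did the forecaster make of this? It reasoned that two neutral partners would become an ion pair. The forecaster thought that only the partners themselves would stabilize the separating charge. It concluded that the transition state should be fairly late. And the framework around N9? The forecaster thought the lone pair would be fairly basic and held out by the rigid rings. The forecaster judged that the neighbouring ring carbons would cost the methyl group only a little. What about the acid and the secondary amine? The forecaster expected little help from them, since bromide would leave opposite the nitrogen. The forecaster reasoned that bromide would be a good leaving group, and it guessed its barrier with that in mind. It expected C7-Br6 to be stretched well beyond its normal length. It also expected N9-C7 to be fairly short, in keeping with a late transition state.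

So let us turn to the calculation. Both geometries and energies were taken from a neural network potential, OrbMol v2. For everything that comes next, energies are gas-phase free energy (298 K and 1 atm, low modes after Grimme), counted from the two partners' complex, if nothing else is said.

How high is the climb? The step has a 27.4 kcal/mol barrier. The blind forecast of 20.0 kcal/mol for the barrier lies 7.4 kcal/mol under the calculated value. The barrier rests on one initial conformer.

Now look at the geometry of the saddle point, where you find N9-C7-Br6 at 178° at the saddle. GFN2-xTB gave both the charges and the Wiberg bond orders. How far have the two bonds changed there? You can read an N9-C7 bond order of 0.37 at the transition state and a C7-Br6 bond order of 0.57.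

Next, the lengths, and we begin with the bond that forms. In the product you find N9-C7 at 1.50 Å at the product end of the path. The saddle point has N9-C7 of length 1.98 Å in the transition structure. The forecast of 2.10 Å for N9-C7 is 0.12 Å longer than the calculated value.

And the bond that breaks? The reactant shows C7-Br6 at 1.94 Å at the path's start. The computed saddle point shows a C7-Br6 length of 2.45 Å at the saddle. The guess of 2.50 Å for C7-Br6 is 0.05 Å longer than the calculated value. The potential was built to copy ωB97M-V/def2-TZVPD.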